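The nitrone `[CH2:4]=[N+:6]([O-:3])CC` carries an ethyl group on N6, and it offers O3 and C4 as its two reacting ends. The alkyne `[CH:8]#[C:1]CCOC` has a terminal carbon, C8, bearing hydrogen, and an internal carbon, C1, bearing a methylene group; on that methylene sits a methoxymethyl group. The second alkyne, `C#CCc1ncco1`, is built the same way, with an oxazol-2-yl group on that methylene. As drawn, the addition to the first alkyne runs `CC[N+:6](=[CH2:4])[O-:3].COCC[C:1]#[CH:8]>>CC[N:6]1[CH2:4][CH:8]=[C:1](CCOC)[O:3]1`. C4-C8 forms and O3-C1 forms, and the new ring holds five atoms: N6, C4, C8, C1 and O3. C4-N6 drops to a single bond, and C1-C8 drops from a triple to a double bond. The one change stands on the carbon next to C1, and the varied group itself touches no reacting atom.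

From the structures alone, the nitrone would be expected to act as the electron-rich partner and the alkyne as the electron-poor one. The forecaster reasoned that any pull of electron density away from the triple bond should lower the barrier. It reasoned that the oxazole carbon between the ring nitrogen and ring oxygen would be strongly electron-poor. The forecaster argued that this group should be a better inductive acceptor than the ether chain. It also expected some added contact between the flat ring and the nitrone. The saturated carbon should keep both effects weak. The forecaster expected the lower barrier for the oxazol-2-yl member, and it guessed a figure for the gap.

Energies are given in electronic energy at ωB97M-V/def2-TZVP//B3LYP-D3(BJ)/def2-SVP in the gas phase and a barrier is counted from the separated molecules, unless something else is named. The blind forecast that the oxazol-2-yl member would have the lower barrier holds: the barrier in electronic energy above the separated molecules at ωB97M-V/def2-TZVP//B3LYP-D3(BJ)/def2-SVP in the gas phase for the methoxymethyl member, 14.0 kcal/mol, is higher than that for the oxazol-2-yl member, 11.5 kcal/mol. On the size of the difference, the blind forecast of 1.2 kcal/mol for the gap by which the oxazol-2-yl member would lie below the other, both barriers taken in electronic energy above the separated molecules at ωB97M-V/def2-TZVP//B3LYP-D3(BJ)/def2-SVP in the gas phase, came out 1.3 kcal/mol too small, which counts as a hit. In the calculation, the barrier in electronic energy above the separated molecules at ωB97M-V/def2-TZVP//B3LYP-D3(BJ)/def2-SVP in the gas phase of the oxazol-2-yl member lies 2.5 kcal/mol below that of the methoxymethyl member. For comparison, the barrier in electronic energy above the separated molecules at B3LYP-D3(BJ)/def2-SVP in the gas phase for the oxazol-2-yl member, 5.3 kcal/mol, is lower than that for the methoxymethyl member, 8.9 kcal/mol.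

The varied group hangs from the methylene on C1. The next bond to ask about is O3-C1. At the saddle point, O3-C1 at the transition state of the methoxymethyl member, 2.21 Å, is longer than that bond at the transition state of the oxazol-2-yl member, 2.14 Å. The other forming bond is C4-C8: the methoxymethyl member has C4-C8 at 2.16 Å and O3-C1 at 2.21 Å at the transition state of the methoxymethyl member, and the oxazol-2-yl member has C4-C8 at 2.17 Å and O3-C1 at 2.14 Å at the transition state of the oxazol-2-yl member. By bond order is meant the Wiberg bond order in the IAO basis, at B3LYP-D3(BJ)/def2-SVP. The two members are about the same in the C4-C8 distance, the mean share of their change in bond order that the two forming bonds have made and the synchronicity, all at the transition state. The transition state is early in both members. At the end of the step, the reaction energy in electronic energy between the separate, relaxed molecules of the two sides at ωB97M-V/def2-TZVP//B3LYP-D3(BJ)/def2-SVP in the gas phase for the oxazol-2-yl member, -52.2 kcal/mol, is lower than that for the methoxymethyl member, -50.9 kcal/mol.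

Does the barrier go along with the O3-C1 distance at the transition state?

In this pair the lower barrier in electronic energy above the separated molecules at ωB97M-V/def2-TZVP//B3LYP-D3(BJ)/def2-SVP in the gas phase goes with the shorter O3-C1 distance at the transition state.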